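The bonds to make and to break are read from the drawn reaction: `C[C:5](=[O:7])[C:1](C1OCCO1)=[C:4]=[O:8].C[C:2]#[CH:10]>>C[c:5]1[o:7][c:2](C)[cH:10][c:4](=[O:8])[c:1]1C1OCCO1`. The step drawn here, read from left to right, is a [4+2] cycloaddition of an alpha-oxoketene with an alkyne to a 4H-pyran-4-one.

Two bonds have to be made, O7-C2 and C4-C10, and no link between two atoms is cut outright. The left-hand molecule, `C[C:5](=[O:7])[C:1](=[C:4]=[O:8])C1OCCO1`, is a ketene: C4 stands in the middle, double-bonded to C1 on one side and to O8 on the other. C1 carries two groups. One is an acetyl group, whose carbonyl carbon is C5 and whose carbonyl oxygen is O7. The other is a dioxolane ring, attached through the carbon that lies between that ring's two oxygens. The right-hand molecule, `[CH:10]#[C:2]C`, is propyne, with a triple bond between C2, which bears the methyl group, and C10, the end carbon, which bears a hydrogen. The acetyl oxygen O7 bonds to the methyl-bearing C2, and the ketene's central carbon C4 bonds to the hydrogen-bearing C10. The product, `C[c:2]1[cH:10][c:4](=[O:8])[c:1](C2OCCO2)[c:5](C)[o:7]1`, is one molecule with a new six-membered ring, running O7, C2, C10, C4, C1, C5 and back to O7. O8 ends as the ketone oxygen on C4, across the ring from O7. In the drawing, O7-C5 drops to a single bond and C1-C4 drops to a single bond. C5-C1 rises to a double bond, and the triple bond C2-C10 becomes a double bond.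

In this class two molecules become one; both reaction energies are taken between the separate, relaxed molecules of the two sides, the reactant side's energy being taken off the product side's; geometries, harmonic frequencies and energies are all computed at B3LYP-D3(BJ)/def2-SVP in the gas phase; each species counts as an ideal gas at 1 atm, 298.15 K. This step has an electronic reaction energy of -64.4 kcal/mol; in free energy it stands at -46.7 kcal/mol: a correction of +17.7 kcal/mol. Two molecules end as one, so free motion has turned into vibration: the entropy term alone comes to +13.8 kcal/mol; the remaining +3.9 kcal/mol of the correction comes from zero-point energy and thermal enthalpy. Over all 22,021 computed steps in which two molecules become one, whatever their class, none larger than 28 non-hydrogen atoms, the middle one of the corrections is +18.1 kcal/mol; four in five stay between +16.1 kcal/mol and +19.7 kcal/mol; a step of an unknown class can go by this: add 18.1 kcal/mol to its electronic reaction energy, give or take 2.0 kcal/mol. That margin comes from the classes counted, most of them cycloadditions, and does not hold for every class: many steps that join two molecules add only about 15 kcal/mol. For the 277 steps counted in this class alone the correction has a median of +18.8 kcal/mol and spans +17.5 kcal/mol to +20.1 kcal/mol in four cases of five; the step told here stands inside that range. The finer rule puts the reaction energy in free energy of a further step of the class at its electronic reaction energy plus 18.8 kcal/mol, margin 1.3 kcal/mol (how far that range reaches from its median); the margins told here describe the correction's spread, not the reaction energy's accuracy. Here the rule by the count of molecules yields -46.3 kcal/mol and the calculation -46.7 kcal/mol: a gap of 0.4 kcal/mol, inside that rule's margin of 2.0 kcal/mol. The class's rule yields -64.4 kcal/mol plus 18.8 kcal/mol, that is -45.6 kcal/mol, and leaves 1.1 kcal/mol to the computed -46.7 kcal/mol: inside the class's margin of 1.3 kcal/mol; here the coarser rule comes nearer.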